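Look at the reaction as drawn, `C[CH:8](N)[NH:2][CH:4](O)[CH2:5]C>>C/[C:8](N)=[NH+:2]/[CH-:4]O.C[CH3:5]`, and read off the groups that each reacting atom carries. A class means here the same pattern of bonds that form, break or change their order, between the same elements; its members are steps of two public data sets, computed anew.

What sits on C8? A methyl group, an amino group, the hydrogen H8 and the nitrogen N2. And what is N2? A secondary amine nitrogen with one hydrogen of its own, and it is the bridge that joins C8 to C4. Now go across that bridge to C4. You find a hydroxyl group, one hydrogen and the carbon C5. C5 is the methylene carbon of an ethyl group: besides C4 it carries two hydrogens and a methyl group. The reactant is therefore an open chain with no ring in it, and each of the two carbons on N2 bears one group with a nitrogen or oxygen atom of its own. Those two groups, the amino group on C8 and the hydroxyl group on C4, stay in place as drawn.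

Which bonds change? Two bonds break, C8-H8 and C4-C5. One bond forms, C5-H8. C8-N2 rises to a double bond, in the same step. Where does H8 end up, then? On C5, which has parted from C4.

What is new on the product side? One molecule has become two. The ethyl group and H8 make up ethane. In the other molecule, N2 bears a formal positive charge, and C4, now with only N2, its hydroxyl group and one hydrogen, bears a formal negative charge.

Barriers from the minimum at the reactant end of the path, in electronic energy, in the gas phase, on geometries optimised at B3LYP-D3(BJ)/def2-SVP. The barrier of this step: 81.9 kcal/mol at B3LYP/def2-SVP; 81.5 kcal/mol at B3LYP-D3(BJ)/def2-SVP; the move, -0.4 kcal/mol. The 79 steps of its class computed alike show -0.2 kcal/mol in the median for that change, eight of ten between -0.6 kcal/mol and +0.7 kcal/mol: this step lies inside that span. The class's median move, -0.2 kcal/mol, is small: what counts on a next step of this class computed alike is the allowance: the barrier at B3LYP/def2-SVP with the median added came within 0.9 kcal/mol of the barrier at B3LYP-D3(BJ)/def2-SVP in eight of ten or more of these steps. For this step too the sum came within the allowance: 81.7 kcal/mol, 0.2 kcal/mol from its barrier at B3LYP-D3(BJ)/def2-SVP; without the median added the miss is 0.4 kcal/mol; this step is itself among the 79 steps counted. With the geometries unchanged, a better level, ωB97M-V/def2-TZVP, gives this step a barrier of 91.4 kcal/mol.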